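`[Pd+:2](<-[OH:3][B-:4](O)([c:1]1sccc1)O)(<-[P:6](C)(C)c1ccccc1)[c:5]1cccc(c1[C@@H](OC)c1c[nH]c2ncc(cc21)-c1c(onc1C)C)F`

On both sides of this step the fluorinated aryl ring sits on Pd2 through C5, its side chain of methoxy carbon and pyrrolopyridine bearing a dimethylisoxazole untouched, and the phosphine sits on Pd2 through P6. O3 keeps its bonds to Pd2 and to B4 throughout, and the thienyl ring keeps its sulfur next to C1. Here is the step: `[Pd+:2](<-[OH:3][B-:4](O)([c:1]1sccc1)O)(<-[P:6](C)(C)c1ccccc1)[c:5]1cccc(c1[C@@H](OC)c1c[nH]c2ncc(cc21)-c1c(onc1C)C)F>>[Pd:2](<-[P:6](C)(c1ccccc1)C)([c:5]1c(c(ccc1)F)[C@H](c1c[nH]c2ncc(-c3c(noc3C)C)cc12)OC)([c:1]1sccc1)<-[OH:3][B:4](O)O`. The drawing shows a transmetalation from a bound boronate. In the drawing Pd2 carries C5, P6 and O3, and B4 carries three oxygens, one of them O3, together with the thienyl ring. At the start C1 is bound to B4 and already reaches the fourth site on Pd2, and P6 belongs to dimethylphenylphosphine. Take the ring of Pd2, O3, B4 and C1 as the thing to watch. A forecast from the drawing alone came first, and a calculation followed. Behind both energies and geometries stands a neural network potential, OrbMol v2.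

The forecaster, working from the drawing alone, took palladium for a cationic center with an open site, and boron for an electron-rich, tetrahedral borate whose thienyl carbon already leaned into that site. With the ring of palladium, oxygen, boron and carbon preorganized, little reorganization seemed to remain. The forecaster pictured palladium attacking the ipso carbon as an electrophile, while boron flattened toward a neutral, trigonal acid held on through O3. Loss of the charge separation between metal and boron looked strongly favorable in the gas phase, which argued for an early to intermediate saddle point and a small barrier. The main costs were thought to be strain in the ring and some twisting of the thienyl ring, and the ortho-substituted aryl group seemed to lie out of the way. The forming bond was judged to be fairly short already at the saddle point, and the breaking bond only moderately stretched, weakened yet unbroken.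

Read the two bonds of the step first, then the rest of the metal and boron. The bond Pd2-C1 is completed, and C1-B4 is lost. Pd2-C1 runs from 2.42 Å in the starting form to 2.16 Å at the top of the barrier and to 2.05 Å in the final form, and the guess for the forming bond at the transition state, 2.20 Å, was 0.04 Å too long. C1-B4 is 1.65 Å in the starting form and 1.99 Å at the top of the barrier, and for the breaking bond at the transition state the forecast was 1.88 Å, 0.11 Å too short. At the top of the barrier C1 stands opposite P6, and O3 opposite C5. At the top of the barrier the total of the angles between the oxygens at B4 comes to 341°; it is 330° in the starting form and 360° in the final form, and at the top of the barrier B4-O3 stands at 1.47 Å; it is 1.54 Å in the starting form and 1.40 Å in the final form. Pd2-P6 goes from 2.24 Å in the starting form to 2.29 Å at the top of the barrier and to 2.34 Å in the final form, and the angle C5-Pd2-C1 reads 96° at the top of the barrier, against 112° in the starting form and 89° in the final form. The potential was fitted to ωB97M-V with def2-TZVPD. In the final form the formal charges on Pd2 and B4 are gone, and the boric acid hangs on Pd2 through O3, with the thienyl ring on the metal alongside the aryl ring. Counting starts at the starting form, with gas-phase electronic energy. The step faces a 12.4 kcal/mol barrier. A single starting conformer stands behind the barrier. The end minus the start comes to 0.6 kcal/mol, and the two count as level. At this level of theory, the step is less favorable than the forecaster expected from the loss of charge separation. The forecast of 7.0 kcal/mol for the barrier lay 5.4 kcal/mol too low. Only this step of the coupling was computed, starting from the bound boronate.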